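Question: in the step `C[O:3][C@:1](C)(N)[CH2:4][CH2:9]C>>C[O:3][CH2:4][C@:1](C)(N)[CH2:9]C`, which bonds change, and how far and which way is the barrier corrected? Answer: at the saddle point the reacting atoms C1, O3, C4 and C9 form a ring of four atoms. A carbon-carbon bond forms, a carbon-oxygen bond forms, a carbon-carbon bond breaks and a carbon-oxygen bond breaks: this pattern the step shares with the other members of its class, steps that start from one molecule, all from two public data sets, all recomputed at one level. In the steps of one class the same bonds change and the same ones share an atom; the members have at most 10 non-hydrogen atoms. The reactant is one open-chain molecule with no formal charge. Its C1 is a stereocentre and carries four different groups: a methyl group, an amino group, a methoxy group attached through O3, and a propyl chain attached through C4. O3 bears a methyl group as its second substituent. C4 and C9 are neighbouring methylene carbons of the propyl chain: C4 is bonded to C1, and C9 bears the methyl group at the end of the chain. Two single bonds break: C1-O3, which joins the stereocentre to the methoxy oxygen, and C4-C9, inside the chain. Two single bonds form: C1-C9 and C4-O3. In the product the new bond C4-O3 makes a methoxymethyl group on C1, and the new bond C1-C9 makes an ethyl group on C1, which now bears three carbons and one nitrogen and no oxygen. The two barriers told here count from the minimum at the reactant end of the path; in this class one molecule passes through the saddle point; all at B3LYP-D3(BJ)/def2-SVP in the gas phase, the geometries and harmonic frequencies too. A barrier with zero-point energy is the electronic barrier plus the change in the energy that vibrations retain at absolute zero. A correction of -4.9 kcal/mol leads from this step's barrier of 89.0 kcal/mol in electronic energy to 84.1 kcal/mol with zero-point energy. 92 steps of the class are counted: their median correction is -4.3 kcal/mol, and four of five run from -5.2 kcal/mol to -3.1 kcal/mol; this step's correction lies inside that range. On a further step of the class take 4.3 kcal/mol off the electronic barrier and keep a margin of 1.2 kcal/mol: that held in at least four of five counted steps. Tried on this step: 89.0 kcal/mol with 4.3 kcal/mol taken off comes to 84.7 kcal/mol; the calculation gives 84.1 kcal/mol: 0.6 kcal/mol off, inside the margin.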